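Let us start with what the drawings give us. On the left of the board we put `CO[C@@H:9]1[C:2](=O)[CH:7]=[C:1]1O[Si](C)(C)C`, and beside it `CO[C@@H:9]1[C:2](=O)[CH:7]=[C:1]1c1cccnc1`. Each molecule has a four-membered ring with a ketone and one carbon-carbon double bond. We label the ring atoms next. C2 is the carbonyl carbon, C7 carries a hydrogen, and C9 carries a hydrogen and the methoxy group. C1 carries the group we vary: trimethylsiloxy in one member, 3-pyridyl in the other.

Now we write out the reaction for the first member: `CO[C@@H:9]1[C:2](=O)[CH:7]=[C:1]1O[Si](C)(C)C>>CO/[CH:9]=[C:1](/O[Si](C)(C)C)[CH:7]=[C:2]=O`. C2-C9 breaks and the ring opens. C2-C7 rises to a double bond, which gives the ketene at C2. C1-C9 rises to a double bond as well, and C7-C1 drops to a single bond. The varied group stands on C1, and C1 is bonded to C9, one end of the bond that breaks. The methoxy group is common to both members, and everything that differs between them starts at C1.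

What should such a change do? The forecaster reasoned that the siloxy oxygen on C1 would conjugate through C7 with the carbonyl at C2 and lower the reactant as a vinylogous ester. It reasoned that ring opening would dismantle that conjugation, with the transition state already carrying part of the loss. The forecaster expected the 3-pyridyl group to conjugate about as well in the transition state as in the reactant. It concluded that the 3-pyridyl member would have the lower barrier, and it guessed a gap between the two.

The level is ωB97M-V/def2-TZVP//B3LYP-D3(BJ)/def2-SVP in the gas phase and the energies are given in electronic energy, unless something else is named; a barrier is counted from the reactant at its lowest located minimum. The blind forecast that the 3-pyridyl member would have the lower barrier holds: the barrier in electronic energy above the reactant at its lowest located minimum at ωB97M-V/def2-TZVP//B3LYP-D3(BJ)/def2-SVP in the gas phase for the trimethylsiloxy member, 38.7 kcal/mol, is higher than that for the 3-pyridyl member, 37.4 kcal/mol. As for the size of the margin, the blind forecast of 2.5 kcal/mol for the gap by which the 3-pyridyl member would lie below the other, both barriers taken in electronic energy above the reactant at its lowest located minimum at ωB97M-V/def2-TZVP//B3LYP-D3(BJ)/def2-SVP in the gas phase, came out 1.2 kcal/mol too large, which counts as a hit. From one member to the other, the barrier in electronic energy above the reactant at its lowest located minimum at ωB97M-V/def2-TZVP//B3LYP-D3(BJ)/def2-SVP in the gas phase of the 3-pyridyl member lies 1.3 kcal/mol below that of the trimethylsiloxy member.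

Now we look inside each transition state, and the bond to ask about is the one that breaks. The bond orders are of Wiberg's kind, in the IAO basis, at B3LYP-D3(BJ)/def2-SVP. For this bond, the share of its change in bond order that C2-C9 has made at the transition state of the trimethylsiloxy member, 60%, and that at the transition state of the 3-pyridyl member, 57%, are about the same. The optimised structures show a C2-C9 distance of 2.15 Å at the transition state of the trimethylsiloxy member, and for the other member a C2-C9 distance of 2.12 Å at the transition state of the 3-pyridyl member. On the path as a whole, the transition state is central in both members.

Where does the step end? The reaction energy in electronic energy between the separate, relaxed molecules of the two sides at ωB97M-V/def2-TZVP//B3LYP-D3(BJ)/def2-SVP in the gas phase for the trimethylsiloxy member, 5.5 kcal/mol, is higher than that for the 3-pyridyl member, -1.7 kcal/mol.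

Beside the barriers on the board we write a second pair, where the barrier in electronic energy above the reactant at its lowest located minimum at B3LYP-D3(BJ)/def2-SVP in the gas phase for the trimethylsiloxy member, 35.2 kcal/mol, is higher than that for the 3-pyridyl member, 33.1 kcal/mol.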